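`COC(=O)c1ccc([S@:4]([CH2:7][CH3:3])=[O:5])cc1`

The sulfur atom S4 carries three groups as drawn: O5, joined to it by a double bond; an ethyl group, attached through its methylene carbon C7; and an aromatic ring. That ring is a six-membered benzene ring with two substituents, S4 at one position and a methyl ester group at the position opposite, para to the sulfur. The neighbour of S4 on the chain is C7, which bears two hydrogens. The next carbon, C3, is the end of the chain, a methyl carbon with three hydrogens, one of them named H3. The drawing of the reactant specifies the configuration at S4. The whole step is written as `COC(=O)c1ccc([S@:4]([CH2:7][CH3:3])=[O:5])cc1>>[CH2:3]=[CH2:7].COC(=O)c1ccc([S:4][OH:5])cc1`.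

As drawn, from left to right, this step is a sulfoxide syn elimination.

One molecule stands on the left and two stand on the right. As drawn, O5 and H3 lie at the two ends of a chain that runs from O5 through S4, C7 and C3 to H3. Two bonds break in this step, C7-S4 and H3-C3, and one bond forms, H3-O5. C3-C7 rises to a double bond, and S4-O5 drops to a single bond. The small product is ethene, with C3 and C7 as its two carbons, each now bearing two hydrogens. In the other product, S4 bears the aromatic ring and O5, and O5 bears the former H3. The ring and the methyl ester group are drawn alike on both sides.

Gas phase, electronic energies, barriers from the reactant at its lowest located minimum; the geometries come from B3LYP-D3(BJ)/def2-SVP. 33.8 kcal/mol at M06-2X/def2-TZVP, 35.4 kcal/mol at ωB97M-V/def2-TZVP: this step's barrier moves by +1.6 kcal/mol between the two. That move has a median of +1.6 kcal/mol in its class (60 steps computed alike) and runs from +1.2 kcal/mol to +1.8 kcal/mol in eight of ten: this step lies inside that span. The barrier at M06-2X/def2-TZVP with the class's median added came within 0.4 kcal/mol of the barrier at ωB97M-V/def2-TZVP in eight of ten or more of these steps: allow for as much on a next step of the class. For this step too the sum came within the allowance: 35.4 kcal/mol, 0.0 kcal/mol from its barrier at ωB97M-V/def2-TZVP; taken as it is, the barrier at M06-2X/def2-TZVP misses that at ωB97M-V/def2-TZVP by 1.6 kcal/mol; this step is itself among the 60 steps counted.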